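A: Begin with what the forecaster could see. It had the two drawn structures, the list of bonds that change, the level and the medium. It saw no number of the calculation.

B: And the structures themselves?

A: The reactant is `O=[C:6]1[C:5](O)=[C:8](O)[CH:9]1O`, a ring of four carbon atoms. C6 carries the carbonyl oxygen, C5 and C8 each bear a hydroxyl group and share the ring double bond, and C9 carries a hydrogen and a hydroxyl group. The product is `O=[C:6]=[C:5](O)/[C:8](O)=[CH:9]/O`, an open chain. C9-C6 breaks. C9-C8 rises to a double bond, C8-C5 drops to a single bond, and C5-C6 rises to a double bond.

B: How did the reasoning toward a barrier go?

A: The forecaster reasoned that the hydroxyl group on C9 would stabilise the breaking bond with its lone pair. It thought the hydroxyl groups on C5 and C8 would ease the transition state further. It also expected a real cost to remain, because the ring bond should be largely broken before the new pi framework is in place.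

B: And the geometry?

A: The breaking bond should be stretched beyond a normal single bond, the forecaster argued, yet should stay short of the separated product. For the position on the path, the forecaster assumed that the bond breaking and the pi reorganisation would run together. It expected the two ends to differ little in energy, so the saddle point should lie midway.

B: Then the geometry of the calculation. Where does C9-C6 start?

A: The optimised ring has C9-C6 at 1.57 Å at the reactant end of the path. The saddle point, where the reacting atoms form a ring of four atoms, shows C9-C6 at 2.19 Å at the transition state. On that distance, the forecast of 2.10 Å for C9-C6 came out 0.09 Å too short, which counts as a hit.

B: What does the climb cost?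

A: A convention is needed here: what follows is electronic energy at ωB97M-V/def2-TZVP on geometries from B3LYP-D3(BJ)/def2-SVP in the gas phase wherever nothing else is named, with each barrier counted from the minimum at the reactant end of the path. The opening then comes out with a 29.3 kcal/mol barrier in electronic energy above the minimum at the reactant end of the path at ωB97M-V/def2-TZVP//B3LYP-D3(BJ)/def2-SVP in the gas phase. The blind forecast of 25.0 kcal/mol for the barrier in electronic energy above the minimum at the reactant end of the path at ωB97M-V/def2-TZVP//B3LYP-D3(BJ)/def2-SVP in the gas phase came out 4.3 kcal/mol too low.

B: And the far end of the path?

A: The open chain is reached with a reaction energy of 14.8 kcal/mol in electronic energy between the minima at the two ends of the path at ωB97M-V/def2-TZVP//B3LYP-D3(BJ)/def2-SVP in the gas phase. At this level, the two ends lie further apart in energy than the forecaster expected.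

B: How far have the bonds come at the saddle point?

A: A word on the scheme: the charges are IAO charges and the bond orders are of Wiberg's kind, in the IAO basis, at B3LYP-D3(BJ)/def2-SVP. The calculation finds C9-C6 with a bond order of 0.35 at the transition state, and C9-C6 stands at 64% of its change in bond order. Around the ring stand C9-C8 with a bond order of 1.27, C8-C5 with a bond order of 1.26 and C5-C6 with a bond order of 1.33.

B: Is there any break in the sequence?

A: Along the path the bonds change in one stage.

B: Where on the path does the saddle point sit?

A: As to its position, the blind forecast that the transition state would be central does not hold: the transition state is late.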